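Seeing `COC[S@:8](C)=O.Clc1ccc([C:6](=[O:5])[O:4][OH:3])cc1>>COC[S@:8](C)(=O)=[O:3].Clc1ccc([C:6]([OH:5])=[O:4])cc1`, the forecaster thought that S8 would attack O3 while O3-O4 would break. I stay with that thought and read the drawing myself.

As drawn, from left to right, this step is an oxidation of a sulfoxide to a sulfone by a peracid.

Partner A is `COC[S@:8](C)=O`, which bears S8, and partner B is `[O:5]=[C:6]([O:4][OH:3])c1ccc(Cl)cc1`, which bears O3, O4, O5, C6 and H3.

I do the bookkeeping now. C6 carries O4 and O5 and sits on the chlorinated ring. O3 sits on O4, and H3 sits on O3. S8-O3 forms. H3-O5 forms. O3-H3 breaks, and O3-O4 breaks. C6-O5 drops to a single bond, and O4-C6 rises to a double bond. That is the whole inventory, and I commit to it.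

Now the reasoning from the structures. The forecaster reasoned that all four changes would happen in one concerted step. It reasoned that the oxygen transfer would lead and that the proton shift would trail. The forecaster argued that S8 would be less nucleophilic than a sulfide sulfur because of its polarized sulfur-oxygen bond. The barrier should therefore exceed that of the first oxidation of a sulfide. The methoxymethyl group should take a little more from S8. The para-chloro group should help a little on the peracid side. The forecaster concluded that these effects would balance at one definite barrier above the complex.

Then the geometry. The forecaster expected O3-O4 to be stretched well beyond its resting length at the transition state. The forecaster expected O3-H3 to be only slightly lengthened because the proton transfer would trail. The forecaster concluded that the transition state would be central, since progress along the main coordinate would be substantial but incomplete.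

I turn to the calculation now. I begin with the shape: the path runs in one stage. The saddle point carries a single imaginary frequency of 335i cm-1. I want to know which bonds move in that mode. Of the stretching of the four forming and breaking bonds in the imaginary mode, O3-O4 makes up 52%. Of the stretching of the four forming and breaking bonds in the imaginary mode, S8-O3 makes up 46%.

Next I take the peroxide bond. I read an O3-O4 distance of 1.43 Å at the reactant end of the path, then an O3-O4 distance of 1.77 Å at the transition state.

The forecast of 1.87 Å for O3-O4 was 0.10 Å too long, which counts as a hit.

I go on to the bond between O3 and its hydrogen. I read an O3-H3 distance of 0.98 Å at the reactant end of the path, then an O3-H3 distance of 1.00 Å at the transition state.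

The forecast of 1.08 Å for O3-H3 was 0.08 Å too long, which counts as a hit.

The new bond to sulfur comes with an S8-O3 distance of 2.17 Å, and I set an S8-O3 distance of 1.49 Å at the product end of the path beside it. The new bond to O5 comes with an H3-O5 distance of 1.70 Å at the transition state, and I set an H3-O5 distance of 1.00 Å at the product end of the path beside it.

Now the height of the step. Unless something else is named, an energy here is an electronic energy at ωB97M-V/def2-TZVP on geometries from B3LYP-D3(BJ)/def2-SVP in the gas phase, and a barrier is counted from the complex of the two partners. Keeping the structures of the saddle point and of the minima on both sides as B3LYP-D3(BJ)/def2-SVP gave them, the barrier in electronic energy above the complex of the two partners in the gas phase is 12.9 kcal/mol at B3LYP-D3(BJ)/def2-SVP, 10.2 kcal/mol at B3LYP-D3(BJ)/def2-TZVP, 24.7 kcal/mol at M06-2X/def2-TZVP, 21.3 kcal/mol at ωB97X-D/def2-SVP and 21.2 kcal/mol at ωB97M-V/def2-TZVP.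

The blind forecast of 18.0 kcal/mol for the barrier in electronic energy above the complex of the two partners at ωB97M-V/def2-TZVP//B3LYP-D3(BJ)/def2-SVP in the gas phase was 3.2 kcal/mol too low.

What does the distortion cost? The electronic distortion energy of partner B at B3LYP-D3(BJ)/def2-SVP in the gas phase, 21.6 kcal/mol, is larger than that of partner A, 1.7 kcal/mol. I set beside it an electronic interaction energy of -20.3 kcal/mol between the two distorted partners at the transition state at B3LYP-D3(BJ)/def2-SVP in the gas phase. Across the whole step I note a -78.7 kcal/mol reaction energy in electronic energy between the minima at the two ends of the path at ωB97M-V/def2-TZVP//B3LYP-D3(BJ)/def2-SVP in the gas phase.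

Next come the orbitals. The gap from the HOMO of partner B to the LUMO of partner A at B3LYP-D3(BJ)/def2-SVP, 7.9 eV, is larger than the gap from the HOMO of partner A to the LUMO of partner B at B3LYP-D3(BJ)/def2-SVP, 3.9 eV.

I need the electrons and the bonds now. Bond orders are Wiberg bond orders in the IAO basis and charges are IAO charges, at B3LYP-D3(BJ)/def2-SVP. Partner A has given up 0.39 e of charge at the transition state, and partner B has taken up 0.39 e of charge at the transition state. S8 shows 1.02 e on S8 at the reactant end of the path, then 1.22 e on S8 at the transition state. The carboxyl frame has a bond order of 1.27 for O4-C6 and a bond order of 1.58 for C6-O5.

How far has each changing bond come? O3-O4 has made 45% of its change in bond order, and S8-O3 has made 27% of its change in bond order. On the proton side, H3-O5 has made 17% of its change in bond order, and O3-H3 has made 7% of its change in bond order. The four forming and breaking bonds have made 24% of their change in bond order on average.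

The blind forecast that the transition state would be central does not hold: the saddle point is early.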